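Groups at the reacting atoms, as drawn in `C[CH2:1][OH:3].C[C:8](CC1CCC1)=[O:9]>>C[CH:1]=[O:3].C[C@H:8](CC1CCC1)[OH:9]`: C1 of ethanol carries a methyl group, a further hydrogen, H1 and the hydroxyl oxygen O3, and O3 carries H3. C8 of the ketone carries a methyl group, a methylene group and the carbonyl oxygen O9. That methylene group is attached to a cyclobutane ring of four carbons. As drawn, from left to right, this step is an uncatalysed transfer of two hydrogens from an alcohol to a carbonyl group. H1 and H3 start on neighbouring atoms of ethanol, C1 and O3. The two atoms that receive them, C8 and O9, are the two ends of the ketone's carbonyl group. H1 passes from C1 to C8: H1-C1 breaks and H1-C8 forms. H3 passes from O3 to O9: O3-H3 breaks and H3-O9 forms. C1-O3 rises to a double bond, which gives acetaldehyde, with C1 as its carbonyl carbon. C8-O9 drops to a single bond, and O9 becomes the hydroxyl oxygen of the product alcohol. C8 then bears four different groups: methyl, the methylene group, the former H1 and O9. The product is drawn with one configuration at C8. Barriers are told in electronic energy, at B3LYP-D3(BJ)/def2-SVP; a barrier is counted from the separated molecules; a solvent model enters by single points alone, on the geometries optimised in the gas phase. In the gas phase this step's barrier is 22.2 kcal/mol; in a conductor-like polarizable continuum model of acetonitrile it is 24.5 kcal/mol, and the shift is +2.3 kcal/mol. With 249 steps of this class counted, the median of the shifts is +2.4 kcal/mol, and +1.7 kcal/mol to +3.0 kcal/mol is the span of eight in ten; this step belongs to those counted and lies within that span. As for a further step of this class, to get the barrier in the conductor-like model of acetonitrile, add 2.4 kcal/mol to the one in the gas phase, plus or minus 0.7 kcal/mol (so far does the span reach from its median); the margin takes up the spread of the shift: how near a continuum model comes to a real solvent is another matter. Worked through for this step, 22.2 kcal/mol plus 2.4 kcal/mol equals 24.6 kcal/mol; the calculation in the conductor-like model of acetonitrile gives 24.5 kcal/mol, and that leaves 0.1 kcal/mol, inside the margin; the barrier in the gas phase, left as it is, lies 2.3 kcal/mol from the value computed in the conductor-like model of acetonitrile. With the geometries unchanged, a better level, ωB97M-V/def2-TZVP, gives this step a gas-phase barrier of 30.8 kcal/mol.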